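`[CH:2]#[N+:5][S-:3].CS[CH:7]=[CH2:1]>>CS[C@@H:7]1[S:3][N:5]=[CH:2][CH2:1]1`

`CC[C:2]#[N+:5][S-:3].CS[CH:7]=[CH2:1]>>CC[C:2]1=[N:5][S:3][C@H:7](SC)[CH2:1]1`

The pair shown is made of two reactions of a single class: from left to right as drawn, a 1,3-dipolar cycloaddition of a nitrile sulfide to an alkene each time.

Same in both reactions: the alkene on the left-hand side, with C1 as its methylene end and a methylthio group on C7. Its partner is the nitrile sulfide, a chain C2, N5, S3, with a positive formal charge on N5 and a negative one on S3. The right-hand side of each reaction is one uncharged molecule with a five-membered ring. New in that ring are the bonds C2-C1 and S3-C7. C1-C7 drops to a single bond. C2-N5 is drawn triple on the left-hand side and double on the right-hand side, and the formal charges on N5 and S3 are gone. The one group changed sits on C2: the hydrogen member has a hydrogen atom there, the ethyl member an ethyl group. On both sides of both reactions, that group stands directly on C2, an atom whose bonds change.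

Reaction energies are ranked with their signs, the more negative being the lower, and not ranked at 1.0 kcal/mol or less apart; reactants and products keep the structures optimised at B3LYP-D3(BJ)/def2-SVP, where their harmonic frequencies are computed as well; the reaction energies compared come from the single level B3LYP-D3(BJ)/def2-SVP, for the gas phase; one definition serves both members: right-hand side less left-hand side, taken between the separate, relaxed molecules of the two sides; the zero-point-corrected energy of a molecule is its electronic energy together with what its harmonic vibrations hold at absolute zero.

For the reaction energy in electronic energy the calculation returns -48.3 kcal/mol for the hydrogen member and -46.3 kcal/mol for the ethyl member, so that the hydrogen member lies 2.0 kcal/mol lower.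

In the zero-point-corrected energy the reaction energy of the hydrogen member is -43.3 kcal/mol and that of the ethyl member -42.5 kcal/mol; the two differ by 0.8 kcal/mol: too close to call.

The difference, the ethyl member's reaction energy less the hydrogen member's, is itself a reaction energy: that of a formal exchange, the ethyl member's reaction run forwards and the hydrogen member's run backwards.

As the kind of energy changes, the hydrogen member's reaction energy shifts by +5.0 kcal/mol, the ethyl member's by +3.8 kcal/mol; the difference was +2.0 kcal/mol and becomes +0.8 kcal/mol: a change of 1.2 kcal/mol.

Within the class (1,131 counted pairs from 621 reactions), this change of the kind of energy shifts a reaction energy by 3.9 kcal/mol and the difference within a pair by 0.3 kcal/mol, median sizes; in eight pairs out of ten the difference changes by at most 0.7 kcal/mol; of 879 pairs with a lower member in electronic energy, that member is still the lower in the zero-point-corrected energy in 833, the other one in none, and the call is too close in 46; this pair is part of that count.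

For one more pair from the class, the difference in electronic energy serves as the estimate in the zero-point-corrected energy, to within 0.7 kcal/mol eight times out of ten; the lower member stays the lower in 833 of 879 pairs that can be ranked; for a single reaction energy the median shift is 3.9 kcal/mol, two times the difference's 0.3 kcal/mol or more; agreement between the two settings is counted; the accuracy of the harmonic treatment is a separate matter.

Held against that rule, this pair's difference changes by 1.2 kcal/mol, outside the rule's 0.7 kcal/mol; the hydrogen member lies lower in electronic energy, while in the zero-point-corrected energy no lower member can be named.

How often such an estimate holds was counted on some computed cases of the class; for further cases it may hold less often.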